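`C/[C:5](CC#N)=[S+:9]\[O-:1].FC(F)(F)[C:8]#[C:6]C(F)(F)F>>C[C@@:5]1(CC#N)[S:9][O:1][C:6](C(F)(F)F)=[C:8]1C(F)(F)F`

`COC/[C:5](C)=[S+:9]/[O-:1].FC(F)(F)[C:8]#[C:6]C(F)(F)F>>COC[C@@:5]1(C)[S:9][O:1][C:6](C(F)(F)F)=[C:8]1C(F)(F)F`

Taken from left to right as drawn, each of the two reactions is a 1,3-dipolar cycloaddition of a sulfine (a thiocarbonyl oxide) to an alkyne.

The cyanomethyl member and the methoxymethyl member differ in one group on C5, which gives each member its name. On the left-hand side of each reaction stand two molecules. One is the sulfine, in which C5 carries a methyl group and the varied group and is double-bonded to S9, and S9 carries O1; S9 has a formal positive charge and O1 a formal negative one. The other is the alkyne, with the triple bond C8-C6 and a trifluoromethyl group on each of these two carbons. On the right-hand side stands one molecule, with a ring of five atoms: C5, S9, O1, C6 and C8. Two bonds are new there, C5-C8 and O1-C6. As drawn, no pair of bonded atoms comes apart. C5-S9 drops to a single bond, C8-C6 is a double bond on the right-hand side, and the formal charges on S9 and O1 are gone. On both sides the varied group is bonded through its methylene end to C5, an atom whose bonds change. The cyano group of the cyanomethyl member and the methoxy group of the methoxymethyl member stand further off, on that methylene carbon.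

Reaction energies are ranked with their signs, the more negative being the lower, and not ranked at 1.0 kcal/mol or less apart; both reaction energies are defined alike: the difference between the separate, relaxed molecules of the two sides, with the left-hand side subtracted; the reaction energies compared are electronic ones, for the gas phase; the structures of reactants and products were optimised once, at B3LYP-D3(BJ)/def2-SVP, and both levels use them.

For the reaction energy at B3LYP-D3(BJ)/def2-SVP the calculation returns -66.9 kcal/mol for the cyanomethyl member and -69.7 kcal/mol for the methoxymethyl member: a difference of 2.8 kcal/mol, and the methoxymethyl member lies lower.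

At ωB97M-V/def2-TZVP, -55.6 kcal/mol is computed as the reaction energy of the cyanomethyl member, -57.3 kcal/mol as that of the methoxymethyl member, so that the methoxymethyl member lies 1.7 kcal/mol lower.

On paper, the methoxymethyl member's reaction forwards and the cyanomethyl member's backwards add up to an exchange, whose energy is the methoxymethyl member's reaction energy less the cyanomethyl member's.

As the level changes, the cyanomethyl member's reaction energy shifts by +11.3 kcal/mol, the methoxymethyl member's by +12.4 kcal/mol; that takes the difference from -2.8 kcal/mol to -1.7 kcal/mol: a change of 1.1 kcal/mol.

In this class, where 617 pairs of 500 reactions are counted, a pair's difference changes by a median of 0.6 kcal/mol, against 11.7 kcal/mol for a reaction energy alone, both as sizes; in eight pairs out of ten the change is 1.9 kcal/mol or less; a lower member can be named at B3LYP-D3(BJ)/def2-SVP in 470 pairs: at ωB97M-V/def2-TZVP the same member is lower in 400, the other in none, and the call is too close in 70; this pair was itself counted for the class.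

If a pair is a new one of this class, carry the difference at B3LYP-D3(BJ)/def2-SVP over unchanged; eight times out of ten the difference at ωB97M-V/def2-TZVP lies within 1.9 kcal/mol of that; of the 470 ranked pairs the ranking survives in 400; a difference changes by 0.6 kcal/mol in the median, a reaction energy on its own shifts by 11.7 kcal/mol: at least twice as much; the accuracy of either level is not what these counts test.

This pair's own difference changes by 1.1 kcal/mol between the two settings, within the rule's 1.9 kcal/mol; the methoxymethyl member stays the lower member, at B3LYP-D3(BJ)/def2-SVP and at ωB97M-V/def2-TZVP.

How often such an estimate holds was counted on some computed cases of the class; for further cases it may hold less often.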